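I start with the drawn structures. One partner is `[CH:3]#[N+:5][NH-:1]`: three heavy atoms in a chain, C3, N5, N1. C3 carries one hydrogen. N5 in the middle has the formal positive charge. N1 at the end has one hydrogen and the formal negative charge. The other partner is `COC(OC)[CH:4]=[CH2:2]`. Its alkene is C4 and C2. C2 is a plain methylene end. C4 carries one hydrogen and, next to it, a carbon that bears two methoxy groups.

Now the product, `COC(OC)[C@H:4]1[CH:3]=[N:5][NH:1][CH2:2]1`. I trace the ring: C4, C3, N5, N1, C2, back to C4. Two bonds form. C3-C4 is a new bond, and N1-C2 is a new bond. C4-C2 drops to a single bond. C3-N5, drawn triple, is drawn double in the ring. The carbon with the two methoxy groups stays on C4, outside the ring, next to C3. At the transition state the reacting atoms form a ring of five atoms.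

That settles what happens. How high is the barrier? And from where do I count it? I fix a convention before I name any energy: barriers are counted from the separated molecules; unless something else is named they are given in electronic energy, in the gas phase, at ωB97M-V/def2-TZVP//B3LYP-D3(BJ)/def2-SVP.

With that zero, the computed saddle point stands at a barrier of 7.0 kcal/mol in electronic energy above the separated molecules at ωB97M-V/def2-TZVP//B3LYP-D3(BJ)/def2-SVP in the gas phase.

There is a second starting point for the count. What does the same saddle point look like from there? Counted that way, I get a barrier of 12.1 kcal/mol in electronic energy above the complex of the two partners at ωB97M-V/def2-TZVP//B3LYP-D3(BJ)/def2-SVP in the gas phase.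

How far apart do the two zeros lie at the level of the geometry itself? There, counted from the complex of the two partners the barrier in electronic energy at B3LYP-D3(BJ)/def2-SVP in the gas phase is 7.7 kcal/mol higher than counted from the separated molecules. One caution: in a basis of this size each partner borrows the other's basis functions once the two are close, which lowers the complex and the transition state by a few kcal/mol against the separated molecules (basis-set superposition).

Next question: what do other levels give on the same geometries? Side by side, on the geometries optimised at B3LYP-D3(BJ)/def2-SVP, the saddle point's and those of the minima on both sides, the barrier in electronic energy above the separated molecules in the gas phase comes to 3.8 kcal/mol at B3LYP-D3(BJ)/def2-SVP, 6.1 kcal/mol at B3LYP-D3(BJ)/def2-TZVP, 6.1 kcal/mol at M06-2X/6-311+G(d,p), 4.7 kcal/mol at M06-2X/6-31G(d) and 7.0 kcal/mol at ωB97M-V/def2-TZVP.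

I go through the shifts one at a time. For the same functional, set against B3LYP-D3(BJ)/def2-SVP, B3LYP-D3(BJ)/def2-TZVP//B3LYP-D3(BJ)/def2-SVP raises the barrier, counted from the separated molecules, by 2.3 kcal/mol, both in electronic energy in the gas phase. Then the other functional: set against B3LYP-D3(BJ)/def2-SVP, M06-2X/6-311+G(d,p)//B3LYP-D3(BJ)/def2-SVP raises the barrier, counted from the separated molecules, by 2.3 kcal/mol, both in electronic energy in the gas phase. Finally, set against B3LYP-D3(BJ)/def2-SVP, M06-2X/6-31G(d)//B3LYP-D3(BJ)/def2-SVP moves the barrier, counted from the separated molecules, by 0.9 kcal/mol, which counts as about the same, both in electronic energy in the gas phase.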